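`COc1ccc(-[c:4]2[n:3][s:7][c:9](=O)[o:2]2)cc1>>COc1ccc([C:4]#[N+:3][S-:7])cc1.O=[C:9]=[O:2]`

`O=[c:9]1[o:2][c:4](-c2ccncc2)[n:3][s:7]1>>O=[C:9]=[O:2].c1cc([C:4]#[N+:3][S-:7])ccn1`

As drawn, from left to right, either reaction is a loss of carbon dioxide from a 1,3,4-oxathiazol-2-one to a nitrile sulfide.

What stays the same in both reactions is the five-membered ring, which holds one oxygen, one nitrogen, one sulfur and two carbons, one of these carbons carrying an exocyclic carbonyl oxygen. Around that ring the labels run O2, C4, N3, S7, C9 and back to O2, with the ring's double bond between C4 and N3. In the 4-methoxyphenyl member and the 4-pyridyl member alike, two bonds break, C4-O2 and S7-C9, and no bond forms between atoms that were apart. C4-N3 rises to a triple bond, and C9-O2 rises to a double bond. The nitrogen-sulfur bond stays in place. The one group that differs stands directly on C4, an atom at one end of the breaking bond C4-O2. In the 4-methoxyphenyl member it is a benzene ring with a methoxy group at the position opposite C4; in the 4-pyridyl member it is a pyridine ring whose nitrogen lies opposite C4. The products are carbon dioxide, built from C9, O2 and the carbonyl oxygen, and a nitrile sulfide, the chain of C4, N3 and S7 with a formal positive charge on N3 and a formal negative charge on S7, the aryl group still on C4.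

Two barriers that lie 1.0 kcal/mol or less apart count as too close to call; for either member a barrier is the height above the reactant at its lowest located minimum; all barriers here come from one level, B3LYP-D3(BJ)/def2-SVP, in the gas phase; both kinds of energy are computed on one set of geometries, optimised at B3LYP-D3(BJ)/def2-SVP, with the harmonic frequencies from there; 298.15 K and 1 atm, ideal gas, are the conditions of the free energies.

The barriers in electronic energy are 33.4 kcal/mol for the 4-methoxyphenyl member and 34.8 kcal/mol for the 4-pyridyl member: the two lie 1.4 kcal/mol apart, and the 4-methoxyphenyl member has the lower barrier.

For the 4-methoxyphenyl member the barrier in free energy is 30.1 kcal/mol, for the 4-pyridyl member it is 31.6 kcal/mol; between the two lies a gap of 1.5 kcal/mol, the 4-methoxyphenyl member being the lower.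

From electronic energy to free energy the 4-methoxyphenyl member's barrier moves by -3.3 kcal/mol and the 4-pyridyl member's by -3.2 kcal/mol; taken as the 4-pyridyl member's barrier less the 4-methoxyphenyl member's, the gap is +1.4 kcal/mol in electronic energy and +1.5 kcal/mol in free energy, a move of 0.1 kcal/mol.

Among 189 counted pairs that 157 reactions of the class form, barriers move by 3.3 kcal/mol in the median, gaps by 0.2 kcal/mol, each taken without its sign; in eight of ten pairs the gap moves by 0.5 kcal/mol at most; of the 73 pairs whose gap is called in electronic energy, the order in free energy is the same in 64, the reverse in none and too close to call in 9; this pair is one of those counted.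

As for a further pair of this class, the gap in free energy is estimated as the gap in electronic energy, plus or minus 0.5 kcal/mol in eight cases of ten; against a gap's 0.2 kcal/mol, a barrier's own median move is 3.3 kcal/mol: twice as much or more; the 0.5 kcal/mol comes from the spread of the gaps' moves and says nothing of the error of the harmonic treatment.

The gap of this pair moves by 0.1 kcal/mol, which lies within the 0.5 kcal/mol that covers eight cases of ten; the order of the two holds, with the 4-methoxyphenyl member the lower in electronic energy as in free energy.

How often such an estimate holds was counted on some computed cases of the class; for further cases it may hold less often.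

Outside that comparison, on the same geometries, the more reliable ωB97M-V/def2-TZVP gives electronic barriers of 40.5 kcal/mol for the 4-methoxyphenyl member and 43.1 kcal/mol for the 4-pyridyl member.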